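I begin with what the forecaster could see: the structures, the bonds that change, and the conditions of the calculation. It could see no number from that calculation. I write the step down: `c1(=O)c2cc(S(=O)(=O)N[c:8]3ccc(C(F)(F)F)[cH:9][cH:4]3)ccc2[nH]cc1C(NCc1cnccc1)=O.[CH3:1]>>N([C:8]1[C@H:4]([CH3:1])[CH:9]=C(C(F)(F)F)C=C1)S(=O)(=O)c1ccc2[nH]cc(c(=O)c2c1)C(NCc1cnccc1)=O`.

What happens here is an attack of a small carbon radical on a ring carbon of a six-membered aromatic ring.

I read the drawing. C1 is the methyl carbon. C4 is a ring carbon with one hydrogen, and it is bonded to C8 and C9. C8 carries the sulfonamide nitrogen. C9 stands next to the ring carbon that bears the trifluoromethyl group. One bond forms, C4-C1. C8-C4 turns into a single bond. C4-C9 becomes a single bond. In the drawn product, C4 carries C1 and one hydrogen, and C8 is the radical carbon.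

Now I follow the forecaster's reasoning. The forecaster reasoned that attack at C4 should spread the spin over C8, C9 and the ring carbon para to C4. It thought the nitrogen on C8 should give some stabilisation. It expected the sulfonyl group to reduce that donation. The forecaster argued that the trifluoromethyl group should make the ring slightly more electron-poor. It reasoned that a weakly nucleophilic methyl radical should gain a small polar benefit from this. The forecaster judged that this site should behave much like benzene or slightly better. It thought the substituents should lower the electronic barrier of a simple arene slightly. It argued that two species combining into one should add a free-energy cost on top. The forecaster expected the step to give off heat, so the transition state should be early. It expected the forming C4-C1 bond to be long there.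

I turn to the calculation. Values are gas-phase free energy (298 K, 1 atm, low modes after Grimme), measured from the separated molecules. The source of the structures and energies is a neural network potential, OrbMol v2.

How high is the step? The computation shows an 18.5 kcal/mol barrier. The blind guess of 17.0 kcal/mol for the barrier turned out 1.5 kcal/mol too low. The path began from a single initial conformer.

I commit to that and compare the two sides. Across the whole step comes a reaction energy of -4.3 kcal/mol, between the separate, relaxed molecules of the two sides.

Next I check the ring around C4. It shows C8-C4 of length 1.39 Å in the path's first minimum and C4-C9 at 1.38 Å at the path's reactant end. Then comes C8-C4 at 1.42 Å at the saddle point, beside C4-C9 of length 1.41 Å at the transition state. The remaining picture has a C8-C4 length of 1.50 Å at the path's end, beside C4-C9 at 1.50 Å at the product end of the path.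

Now I check the bond to the methyl carbon. The optimised structure has C4-C1 at 1.55 Å at the product end. The other picture of this bond has a C4-C1 distance of 2.18 Å at the transition state. The guess of 2.29 Å for C4-C1 lay 0.11 Å too long. The potential stands in for ωB97M-V in def2-TZVPD. One shift fitted to DFT on steps of this kind raised the energy of the separated reactants by four tenths of a kcal/mol.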